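Begin at the metal and read outward, with the whole step in front of you: `[Pd+:5]([c:2]1ccc(/C=C/C(=N\O)c2ccc(C)cc2)cc1)(<-[P:6](C(C)(C)C)(C(C)(C)C)C(C)(C)C)<-[OH:1][B-:4]1([c:3]2ccc(F)cc2)OCCO1>>[Pd:5]([c:2]1ccc(/C=C/C(=N\O)c2ccc(C)cc2)cc1)(<-[P:6](C(C)(C)C)(C(C)(C)C)C(C)(C)C)([c:3]1ccc(F)cc1)<-[OH:1][B:4]1OCCO1` Pd5 carries tri-tert-butylphosphine through P6. Beside that ligand, Pd5 holds C2, a carbon of a benzene ring whose far side bears an alkene chain leading to an oxime and a tolyl ring. The last neighbour is O1, a hydroxy oxygen that gives its electrons to Pd5 and stays bonded to B4. What else sits on boron? B4 also holds C3 of a fluorophenyl ring and both oxygens of a ring built on an ethylene bridge, and it bears a negative charge. What happens here is a transmetalation from a bound boronate. Which bonds change? Pd5-C3 forms and C3-B4 breaks. The fluorophenyl ring is the traveller, and at the end B4 keeps O1 and its ring oxygens.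

The drawing leaves some questions open. Where does the arriving carbon land around the metal? Around Pd5, C3 faces P6 and O1 faces C2 at the saddle point. The other arrangement of the groups round palladium was not computed. How does the traveller pass across? Pd5-C3 goes from 2.35 Å before the step to 2.14 Å at the saddle point and to 2.02 Å after the step. Before the step C3-B4 is 1.64 Å, at the saddle point 1.99 Å. What happens at the phosphorus end? Pd5-P6 is 2.34 Å before the step, 2.40 Å at the saddle point and 2.48 Å after the step. And the oxygen contact? Pd5-O1 goes from 2.17 Å before the step to 2.22 Å at the saddle point. What about the carbons on the metal? The angle C2-Pd5-C3 goes from 98° before the step to 86° at the saddle point and to 80° after the step. Does the shape at boron follow? The total of the angles between the oxygens at B4 reads 342° at the saddle point, against 325° before the step and 360° after the step.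

What does all this cost you? Read each energy as a gas-phase electronic energy and each barrier as the height above the first minimum. Behind the numbers is a neural network potential, OrbMol v2, built to match ωB97M-V/def2-TZVPD; only one starting conformer was followed. You pay a 9.1 kcal/mol barrier, and you face a barrier of 12.4 kcal/mol for the way back. Where does the step finish? The end lies 3.3 kcal/mol below the start.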